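The ring in which the bonds change has five atoms at the saddle point, and the reaction as drawn names them: `Fc1cccc([C:3]#[N+:1][O-:8])c1.C[C:2]#[C:7]CO>>C[c:2]1[c:3](-c2cccc(F)c2)[n:1][o:8][c:7]1CO`. C3, N1 and O8 belong to `[O-:8][N+:1]#[C:3]c1cccc(F)c1`, whose C3 also carries the fluorinated benzene ring. C2 and C7 belong to `C[C:2]#[C:7]CO`, where the triple bond joins C2, bearing the methyl group, to C7, bearing the hydroxymethyl group. Two bonds form, C3-C2 and O8-C7. The product, `Cc1c(-c2cccc(F)c2)noc1CO`, holds these same atoms in a five-membered ring and keeps all three substituents. As drawn, from left to right, this step is a 1,3-dipolar cycloaddition of a nitrile oxide to an alkyne.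

The saddle point and the minima on both sides were optimised at B3LYP-D3(BJ)/def2-SVP, and every other level here is a single point on those geometries. What has to be known about a barrier quoted for this step? How high is it, and how much does that number depend on the level that delivers it? Here the level is B3LYP-D3(BJ)/def2-SVP in the gas phase, energies are told in electronic energy and a barrier is measured from the separated molecules, save where something else is named.

Take the basis set alone. What becomes of the barrier when only that is exchanged? With B3LYP-D3(BJ)/def2-SVP as the reference, B3LYP-D3(BJ)/6-31G(d)//B3LYP-D3(BJ)/def2-SVP gives a barrier, counted from the separated molecules, that is 1.9 kcal/mol lower, in electronic energy in the gas phase. And with another functional on the same basis set? With B3LYP-D3(BJ)/def2-SVP as the reference, PBE0-D3(BJ)/def2-SVP//B3LYP-D3(BJ)/def2-SVP moves the barrier, counted from the separated molecules, by no more than 0.6 kcal/mol, in electronic energy in the gas phase: the two values count as about the same. Is one further functional on that basis set any different? With B3LYP-D3(BJ)/def2-SVP as the reference, ωB97X-D/def2-SVP//B3LYP-D3(BJ)/def2-SVP gives a barrier, counted from the separated molecules, that is 3.9 kcal/mol higher, in electronic energy in the gas phase. The last level differs from the reference in functional and in basis set alike. What does that one do? With B3LYP-D3(BJ)/def2-SVP as the reference, ωB97M-V/def2-TZVP//B3LYP-D3(BJ)/def2-SVP gives a barrier, counted from the separated molecules, that is 4.7 kcal/mol higher, in electronic energy in the gas phase.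

A shift leaves the height itself open, and a sceptic wants each height stated. The reference level comes with a 9.0 kcal/mol barrier at B3LYP-D3(BJ)/def2-SVP in the gas phase, in electronic energy, above the separated molecules. Next comes a 7.1 kcal/mol barrier at B3LYP-D3(BJ)/6-31G(d)//B3LYP-D3(BJ)/def2-SVP in the gas phase, in electronic energy, above the separated molecules. The third value is a 9.6 kcal/mol barrier at PBE0-D3(BJ)/def2-SVP//B3LYP-D3(BJ)/def2-SVP in the gas phase, in electronic energy, above the separated molecules. The fourth is a 12.9 kcal/mol barrier at ωB97X-D/def2-SVP//B3LYP-D3(BJ)/def2-SVP in the gas phase, in electronic energy, above the separated molecules. The series closes with a 13.7 kcal/mol barrier at ωB97M-V/def2-TZVP//B3LYP-D3(BJ)/def2-SVP in the gas phase, in electronic energy, above the separated molecules.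

One question remains: how much energy separates the two sides of the drawn reaction, level by level? The calculation starts from a reaction energy of -80.0 kcal/mol at B3LYP-D3(BJ)/def2-SVP in the gas phase, in electronic energy, between the separate, relaxed molecules of the two sides. Next stands a reaction energy of -83.2 kcal/mol at B3LYP-D3(BJ)/6-31G(d)//B3LYP-D3(BJ)/def2-SVP in the gas phase, in electronic energy, between the separate, relaxed molecules of the two sides. The third entry is a reaction energy of -87.4 kcal/mol at PBE0-D3(BJ)/def2-SVP//B3LYP-D3(BJ)/def2-SVP in the gas phase, in electronic energy, between the separate, relaxed molecules of the two sides. The fourth is a reaction energy of -86.5 kcal/mol at ωB97X-D/def2-SVP//B3LYP-D3(BJ)/def2-SVP in the gas phase, in electronic energy, between the separate, relaxed molecules of the two sides. The last is a reaction energy of -82.9 kcal/mol at ωB97M-V/def2-TZVP//B3LYP-D3(BJ)/def2-SVP in the gas phase, in electronic energy, between the separate, relaxed molecules of the two sides.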